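Start with the drawn reactant, `CC(=O)OC[C:5]1=[CH:7][CH2:3][C:6]1=O`. The drawn ring has four atoms. Going round it: C5, C7, C3, C6. C6 carries the carbonyl oxygen and C3 is a methylene. C7 bears one hydrogen and is double-bonded to C5. C5 carries the side chain, a methylene joined to the oxygen of the acetate ester. The whole step as drawn: `CC(=O)OC[C:5]1=[CH:7][CH2:3][C:6]1=O>>CC(=O)OC[C:5]([CH:7]=[CH2:3])=[C:6]=O`.

The step drawn here, read from left to right, is an electrocyclic ring opening of a cyclobutenone to a vinylketene.

Reading across the arrow, C6-C3 breaks and the ring is lost. C6-C5 rises to a double bond, C7-C3 rises to a double bond, and C5-C7 drops to a single bond. The ester side chain stays on C5 on both sides.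

The saddle point and the minima on both sides were optimised at B3LYP-D3(BJ)/def2-SVP in gas phase. Every other level here is a single point on those structures. How high is the barrier at the geometry's own level? What does each other level give for this saddle point? What sign does the reaction energy carry at each level?

Unless something else is named, an energy here is an electronic energy at B3LYP-D3(BJ)/def2-SVP in the gas phase, and a barrier is counted from the reactant at its lowest located minimum. For the geometry's own level, the calculation has a 26.1 kcal/mol barrier in electronic energy above the reactant at its lowest located minimum at B3LYP-D3(BJ)/def2-SVP in the gas phase. With the other basis set, the step has a 24.0 kcal/mol barrier in electronic energy above the reactant at its lowest located minimum at B3LYP-D3(BJ)/def2-TZVP//B3LYP-D3(BJ)/def2-SVP in the gas phase. Turning to the next functional, the step carries a 28.9 kcal/mol barrier in electronic energy above the reactant at its lowest located minimum at M06-2X/6-311+G(d,p)//B3LYP-D3(BJ)/def2-SVP in the gas phase. Its second basis set gives a 28.6 kcal/mol barrier in electronic energy above the reactant at its lowest located minimum at M06-2X/def2-TZVP//B3LYP-D3(BJ)/def2-SVP in the gas phase. The remaining level assigns the step a 29.0 kcal/mol barrier in electronic energy above the reactant at its lowest located minimum at PBE0-D3(BJ)/def2-SVP//B3LYP-D3(BJ)/def2-SVP in the gas phase.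

Now the two ends of the step, the cyclobutenone against the vinylketene. The geometry's own level gives a reaction energy in electronic energy between the separate, relaxed molecules of the two sides at B3LYP-D3(BJ)/def2-SVP in the gas phase that comes to -5.0 kcal/mol. With the other basis set, the step has a reaction energy in electronic energy between the separate, relaxed molecules of the two sides at B3LYP-D3(BJ)/def2-TZVP//B3LYP-D3(BJ)/def2-SVP in the gas phase that comes to -7.5 kcal/mol. The next functional yields a reaction energy in electronic energy between the separate, relaxed molecules of the two sides at M06-2X/6-311+G(d,p)//B3LYP-D3(BJ)/def2-SVP in the gas phase that comes to -4.1 kcal/mol. Its second basis set gives a reaction energy in electronic energy between the separate, relaxed molecules of the two sides at M06-2X/def2-TZVP//B3LYP-D3(BJ)/def2-SVP in the gas phase that comes to -4.8 kcal/mol. The remaining level assigns the step a reaction energy in electronic energy between the separate, relaxed molecules of the two sides at PBE0-D3(BJ)/def2-SVP//B3LYP-D3(BJ)/def2-SVP in the gas phase that comes to -0.2 kcal/mol.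

Now the shifts of the barrier against the geometry's own level, in the same order. Set against B3LYP-D3(BJ)/def2-SVP, B3LYP-D3(BJ)/def2-TZVP//B3LYP-D3(BJ)/def2-SVP lowers the barrier, counted from the reactant at its lowest located minimum, by 2.0 kcal/mol, both in electronic energy in the gas phase. On the next functional, set against B3LYP-D3(BJ)/def2-SVP, M06-2X/6-311+G(d,p)//B3LYP-D3(BJ)/def2-SVP raises the barrier, counted from the reactant at its lowest located minimum, by 2.8 kcal/mol, both in electronic energy in the gas phase. With its second basis set, set against B3LYP-D3(BJ)/def2-SVP, M06-2X/def2-TZVP//B3LYP-D3(BJ)/def2-SVP raises the barrier, counted from the reactant at its lowest located minimum, by 2.5 kcal/mol, both in electronic energy in the gas phase. For the remaining level, set against B3LYP-D3(BJ)/def2-SVP, PBE0-D3(BJ)/def2-SVP//B3LYP-D3(BJ)/def2-SVP raises the barrier, counted from the reactant at its lowest located minimum, by 2.9 kcal/mol, both in electronic energy in the gas phase.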